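`O=C1CC[CH:4]=[C:3]1Br.N#Cc1cccc([C:6](=[O:1])[O:10][OH:9])c1`

Start with the alkene carbons. C3 carries the bromine and is bonded to the ring carbonyl carbon. C4 carries one hydrogen and is bonded to a ring methylene. The cyclic ketone has a five-membered ring. The peracid has a benzene ring bearing a cyano group and the peracid group. In that group C6 carries the double-bonded O1 and the single-bonded O10, O10 is joined to O9, and O9 carries H9.

As drawn, the step is `O=C1CC[CH:4]=[C:3]1Br.N#Cc1cccc([C:6](=[O:1])[O:10][OH:9])c1>>O=C1CC[C@H:4]2[C@:3]1(Br)[O:9]2.N#Cc1cccc([C:6]([OH:1])=[O:10])c1`.

The step drawn here, read from left to right, is an epoxidation of an alkene by a peracid (the Prilezhaev reaction).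

Reading across the arrow, O9 ends up bonded to both C3 and C4. C4-O9 and C3-O9 form, and C4-C3 drops to a single bond. O9-O10 breaks, O9-H9 breaks and H9-O1 forms. On the peracid side, C6-O1 drops to a single bond and O10-C6 rises to a double bond. The bromine stays on C3, and the cyano group stays where it was on the carboxylic acid that leaves.

The saddle point and the minima on both sides were optimised at B3LYP-D3(BJ)/def2-SVP, and every other level here is a single point on those geometries. The level here is B3LYP-D3(BJ)/def2-SVP in the gas phase and the kind of energy electronic energy, save where another is named; a barrier is measured from the separated molecules.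

How high is the barrier at this one saddle point? How far does that number differ from one level to another? And what about the reaction energy?

Shifts come first, beginning with the two levels that share a basis set. With B3LYP-D3(BJ)/def2-SVP as the reference, B3LYP/6-31G(d)//B3LYP-D3(BJ)/def2-SVP gives a barrier, counted from the separated molecules, that is 3.9 kcal/mol higher, in electronic energy in the gas phase. For the second of that pair, with B3LYP-D3(BJ)/def2-SVP as the reference, M06-2X/6-31G(d)//B3LYP-D3(BJ)/def2-SVP gives a barrier, counted from the separated molecules, that is 14.0 kcal/mol higher, in electronic energy in the gas phase.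

Then comes one functional on two basis sets. With B3LYP-D3(BJ)/def2-SVP as the reference, PBE0-D3(BJ)/def2-SVP//B3LYP-D3(BJ)/def2-SVP gives a barrier, counted from the separated molecules, that is 3.4 kcal/mol higher, in electronic energy in the gas phase. On the other basis set, with B3LYP-D3(BJ)/def2-SVP as the reference, PBE0-D3(BJ)/def2-TZVP//B3LYP-D3(BJ)/def2-SVP gives a barrier, counted from the separated molecules, that is 5.9 kcal/mol higher, in electronic energy in the gas phase.

One more functional closes the series. With B3LYP-D3(BJ)/def2-SVP as the reference, ωB97X-D/def2-SVP//B3LYP-D3(BJ)/def2-SVP gives a barrier, counted from the separated molecules, that is 10.8 kcal/mol higher, in electronic energy in the gas phase.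

Now the barriers themselves, with the reference in front and the other levels in the same order. Level after level on the same structures (the saddle point and the minima on both sides, from B3LYP-D3(BJ)/def2-SVP), the barrier in electronic energy above the separated molecules in the gas phase reads 12.5 kcal/mol at B3LYP-D3(BJ)/def2-SVP, 16.4 kcal/mol at B3LYP/6-31G(d), 26.5 kcal/mol at M06-2X/6-31G(d), 15.9 kcal/mol at PBE0-D3(BJ)/def2-SVP, 18.4 kcal/mol at PBE0-D3(BJ)/def2-TZVP and 23.3 kcal/mol at ωB97X-D/def2-SVP.

Now the reaction energies, in that order again. The series opens with a -44.1 kcal/mol reaction energy at B3LYP-D3(BJ)/def2-SVP in the gas phase, in electronic energy, between the separate, relaxed molecules of the two sides. Next comes a -42.1 kcal/mol reaction energy at B3LYP/6-31G(d)//B3LYP-D3(BJ)/def2-SVP in the gas phase, in electronic energy, between the separate, relaxed molecules of the two sides. Then stands a -50.4 kcal/mol reaction energy at M06-2X/6-31G(d)//B3LYP-D3(BJ)/def2-SVP in the gas phase, in electronic energy, between the separate, relaxed molecules of the two sides. The following entry is a -49.0 kcal/mol reaction energy at PBE0-D3(BJ)/def2-SVP//B3LYP-D3(BJ)/def2-SVP in the gas phase, in electronic energy, between the separate, relaxed molecules of the two sides. Beside it stands a -45.9 kcal/mol reaction energy at PBE0-D3(BJ)/def2-TZVP//B3LYP-D3(BJ)/def2-SVP in the gas phase, in electronic energy, between the separate, relaxed molecules of the two sides. The series closes with a -49.7 kcal/mol reaction energy at ωB97X-D/def2-SVP//B3LYP-D3(BJ)/def2-SVP in the gas phase, in electronic energy, between the separate, relaxed molecules of the two sides.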